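`C[Si](C)(C)OC[CH2:5][C:9](=O)[N:7]=[N+:4]=[N-:8]`

The bonds to be made and broken, C5-N7, C5-C9 and N7-N4, carry their labels in the reaction as drawn: `C[Si](C)(C)OC[CH2:5][C:9](=O)[N:7]=[N+:4]=[N-:8]>>C[Si](C)(C)OC[CH2:5][N:7]=[C:9]=O.[N:4]#[N:8]`.

As drawn, from left to right, this step is a Curtius rearrangement.

What is the molecule on the left? `C[Si](C)(C)OC[CH2:5][C:9](=O)[N:7]=[N+:4]=[N-:8]` is an acyl azide. Its carbonyl carbon C9 carries the carbonyl oxygen, the methylene carbon C5 and the azide chain. In that chain N7 is bonded to C9, N4 stands in the middle with a formal positive charge, and N8 stands at the end with a formal negative charge. C5 is joined on its other side to a further methylene carbon, which bears an oxygen capped by a trimethylsilyl group.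

What stands on the right? There are two separate molecules. `C[Si](C)(C)OC[CH2:5][N:7]=[C:9]=O` is an isocyanate, with N7 between C5 and C9 and the carbonyl oxygen on C9. `[N:4]#[N:8]` is dinitrogen, with N4 and N8 joined by a triple bond.

Which bonds are new and which are gone? C5-C9 breaks and C5-N7 forms: C5 passes from C9 to N7. N7-N4 breaks, which frees the pair N4 and N8 as the second product. C9-N7 rises to a double bond. C9 then has two neighbours, N7 and the oxygen, each held by a double bond.

The comparison is of electronic energies in the gas phase; only the level of the energy changes: the geometries are those of B3LYP-D3(BJ)/def2-SVP; reaction energies are differences between the separate, relaxed molecules of the two sides.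

This step's reaction energy is -44.7 kcal/mol at B3LYP-D3(BJ)/def2-SVP and -49.6 kcal/mol at B3LYP-D3(BJ)/def2-TZVP, a shift of -4.9 kcal/mol.

Among the 224 steps counted for this class, shifts run from -5.4 kcal/mol to -4.5 kcal/mol in eight cases of ten, with a median of -4.8 kcal/mol; this step is among those counted and lies inside that span.

Given a further step of the class, take 4.8 kcal/mol off its reaction energy at B3LYP-D3(BJ)/def2-SVP to estimate the one at B3LYP-D3(BJ)/def2-TZVP, allowing 0.6 kcal/mol, that span's farthest reach from its median; the margin tells how well the one level can stand in for the other in this class, not how accurate either is.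

On this step: -44.7 kcal/mol less 4.8 kcal/mol gives -49.5 kcal/mol; at B3LYP-D3(BJ)/def2-TZVP the calculation gives -49.6 kcal/mol, a gap of 0.1 kcal/mol, inside the margin.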